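Question: for the step `C/[N:3]=[N+:6](\C)[N-:8]C(=O)C(F)(F)F.C/[CH:1]=[CH:7]/OC(F)(F)F>>C[N:3]1[N:6](C)[N:8](C(=O)C(F)(F)F)[C@H:1](C)[C@H:7]1OC(F)(F)F`, how high is the barrier at each level of theory when the geometries stay the same?

Two bonds have to form, N3-C7 and N8-C1, and no bond drawn in the reactants has to break outright. N3-N6 drops to a single bond, and C7-C1 drops to a single bond. N3 and N6 each carry a methyl group, and N8 carries the trifluoroacetyl group. N6 bears the formal positive charge and N8 the formal negative charge. On the alkene, C1 carries a methyl group and C7 the trifluoromethoxy group. N3 closes onto C7 and N8 closes onto C1, so the product holds a five-membered ring of N3, N6, N8, C1 and C7, with the formal charges gone.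

As drawn, from left to right, this step is a 1,3-dipolar cycloaddition of an azimine to an alkene.

The saddle point and the minima on both sides were optimised at B3LYP-D3(BJ)/def2-SVP in the gas phase, and every other level here is a single point on those geometries. At the saddle point the reacting atoms form a ring of five atoms, and the transition state is endo. Endo and exo go by the alkene's methyl group here, and not by its ether group. How high is the barrier at the geometry's own level? What do the other levels give for it? What are the reaction energies? How large is each shift against the geometry's own level?

Unless something else is named, an energy here is an electronic energy at B3LYP-D3(BJ)/def2-SVP in the gas phase, and a barrier is counted from the separated molecules. For the barrier, the calculation gives a barrier in electronic energy above the separated molecules at B3LYP-D3(BJ)/def2-SVP in the gas phase that comes to 6.8 kcal/mol. A single point on the same set of geometries yields a barrier in electronic energy above the separated molecules at B3LYP/def2-SVP//B3LYP-D3(BJ)/def2-SVP in the gas phase that comes to 18.8 kcal/mol. A second single point yields a barrier in electronic energy above the separated molecules at B3LYP/6-31G(d)//B3LYP-D3(BJ)/def2-SVP in the gas phase that comes to 18.7 kcal/mol.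

Now the reaction energies, in the same order of levels. The step from reactants to product carries a reaction energy of -50.2 kcal/mol in electronic energy between the separate, relaxed molecules of the two sides at B3LYP-D3(BJ)/def2-SVP in the gas phase. The first single point brings a reaction energy of -39.6 kcal/mol in electronic energy between the separate, relaxed molecules of the two sides at B3LYP/def2-SVP//B3LYP-D3(BJ)/def2-SVP in the gas phase. The second brings a reaction energy of -38.0 kcal/mol in electronic energy between the separate, relaxed molecules of the two sides at B3LYP/6-31G(d)//B3LYP-D3(BJ)/def2-SVP in the gas phase.

That leaves the shifts of the barrier. What does the dispersion term do to it? At B3LYP-D3(BJ)/def2-SVP, in electronic energy, the D3(BJ) dispersion term lowers the barrier, counted from the separated molecules, by 12.0 kcal/mol. And how far does the remaining single point lie from the geometry's own level? Going from B3LYP-D3(BJ)/def2-SVP to B3LYP/6-31G(d)//B3LYP-D3(BJ)/def2-SVP, in electronic energy in the gas phase, raises the barrier, counted from the separated molecules, by 11.9 kcal/mol. Outside that comparison, ωB97M-V/def2-TZVP, which benchmarks usually find more accurate, gives this step a barrier of 15.5 kcal/mol on the same geometries. ωB97M-V/def2-TZVP also gives this step a reaction energy of -50.5 kcal/mol, though it may overshoot there.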